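Look at the atoms that react in `C[n:1]1[n:7][n:3][c:8](-c2ncco2)[n:9]1>>C[N-:1][N+:9]#[C:8]c1ncco1.[N:7]#[N:3]`, and at what sits on them: N1 carries a methyl group, and C8 carries an oxazole ring. The step drawn here, read from left to right, is a loss of dinitrogen from a 2-substituted tetrazole to a nitrile imine.

What do you have on the left? One molecule, `C[n:1]1[n:7][n:3][c:8](-c2ncco2)[n:9]1`, the tetrazole, whose central ring holds four nitrogens and one carbon. Write that ring with alternating bonds, and N7-N3 and C8-N9 are its two double bonds. It carries no formal charge.

What do you have on the right? Two molecules. One is dinitrogen, `[N:7]#[N:3]`, built from N7 and N3. The other is the nitrile imine, `C[N-:1][N+:9]#[C:8]c1ncco1`, a chain of N1, N9 and C8, with the methyl group at the N1 end and the oxazole ring at the C8 end.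

Which bonds are gone? Two bonds break: C8-N3 and N1-N7.

And what is new? You find no pair of atoms joined on the right that was unjoined on the left. The new feature is the bond type: N7-N3 and C8-N9 are both drawn as triple bonds on the product side. In the nitrile imine, N1 bears a formal negative charge and N9 a formal positive charge.

In this class one molecule becomes two; a reaction energy here is the product side's energy less the reactant side's, taken between the separate, relaxed molecules of the two sides; a single level serves throughout, B3LYP-D3(BJ)/def2-SVP in the gas phase, for geometries and harmonic frequencies too. A correction of -5.2 kcal/mol leads from this step's reaction energy of 24.3 kcal/mol in electronic energy to 19.1 kcal/mol with zero-point energy. Splitting one molecule into two turns some vibrations into free motion; each vibration holds zero-point energy even at absolute zero, and the product side carries less of that energy. Taking every class together, over 8,144 computed steps in which one molecule becomes two, none larger than 24 non-hydrogen atoms, around a median of -3.8 kcal/mol, four in five of the corrections lie from -5.0 kcal/mol to -2.4 kcal/mol; for a step whose class is not counted, that gives: electronic reaction energy less 3.8 kcal/mol, margin 1.4 kcal/mol. Set apart as this class, 274 counted steps show a median correction of -5.2 kcal/mol, with -5.4 kcal/mol to -4.8 kcal/mol for four in five; this step's own correction lies inside that range. Knowing the class sharpens the estimate: take 5.2 kcal/mol off the electronic reaction energy of a further step to reach the one with zero-point energy, margin 0.4 kcal/mol (how far that range reaches from its median); both margins are on the correction between the two kinds of energy, neither on the level's own error. Worked on this step, the rule by the count of molecules gives 20.5 kcal/mol; computed: 19.1 kcal/mol; 1.4 kcal/mol apart, inside the count's margin of 1.4 kcal/mol. The class's rule on this step: 24.3 kcal/mol less 5.2 kcal/mol gives 19.1 kcal/mol, which is the computed value to the tenth; the nearer estimate is the class's.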